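Let us begin at the board with the ring as drawn, `O=[C:2]1[CH2:9][C:5](c2ccccc2Cl)=[C:1](C(F)(F)F)[CH2:3][O:4]1`. C5 carries the chlorophenyl group and C1 carries the trifluoromethyl group, and these two ring carbons are joined by the double bond. C2 is the lactone carbonyl carbon, bonded to the ring oxygen O4 and to the methylene carbon C9. The other methylene carbon, C3, links C1 to O4. The drawn ring has six atoms.

Here is the whole change on one line: `O=[C:2]1[CH2:9][C:5](c2ccccc2Cl)=[C:1](C(F)(F)F)[CH2:3][O:4]1>>O=[C:2]=[O:4].FC(F)(F)[C:1]([C:5](c1ccccc1Cl)=[CH2:9])=[CH2:3]`.

As drawn, from left to right, this step is a retro-hetero-Diels-Alder loss of carbon dioxide from a 3,6-dihydro-2-pyranone to a diene.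

Reading the two sides against each other, we see that C9-C2 breaks and C3-O4 breaks. C5-C1 drops to a single bond. C9-C5 rises to a double bond, C1-C3 rises to a double bond, and O4-C2 rises to a double bond. That leaves carbon dioxide and a diene with both substituents on its inner carbons.

How high is the climb, and where does it end? The forecaster reasoned that expelling carbon dioxide from this ring would be thermally demanding. It expected the chlorophenyl group to lower the barrier slightly through conjugation with the forming double bond at C5. The trifluoromethyl group was thought to help by inductively stabilising carbanion-like character at C1. The forecaster concluded that the two groups would lower the barrier a little on balance. The forecaster reasoned that two broken sigma bonds would be roughly offset by the new pi bonds and the extra stability of carbon dioxide. It expected a step close to thermoneutral and slightly downhill from the conjugation of the aryl-substituted diene.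

Now we need a convention for the numbers: barriers are counted from the reactant at its lowest located minimum; unless something else is named they are given in electronic energy, in the gas phase, at ωB97M-V/def2-TZVP//B3LYP-D3(BJ)/def2-SVP. The saddle point comes out with a barrier of 46.0 kcal/mol in electronic energy above the reactant at its lowest located minimum at ωB97M-V/def2-TZVP//B3LYP-D3(BJ)/def2-SVP in the gas phase. The blind forecast of 38.0 kcal/mol for the barrier in electronic energy above the reactant at its lowest located minimum at ωB97M-V/def2-TZVP//B3LYP-D3(BJ)/def2-SVP in the gas phase lies 8.0 kcal/mol under the calculated value.

Let us walk through the kinds of energy at this same saddle point. Zero-point energy brings us to a barrier of 43.5 kcal/mol in electronic energy with zero-point energy above the reactant at its lowest located minimum at ωB97M-V/def2-TZVP//B3LYP-D3(BJ)/def2-SVP in the gas phase. Next comes the heat that a mole of reactant takes up at constant pressure in reaching the saddle point. For that quantity we have a barrier of 43.5 kcal/mol in enthalpy above the reactant at its lowest located minimum at ωB97M-V/def2-TZVP//B3LYP-D3(BJ)/def2-SVP in the gas phase. Passing to free energy, we write a barrier of 43.9 kcal/mol in free energy (harmonic, 1 atm) above the reactant at its lowest located minimum at ωB97M-V/def2-TZVP//B3LYP-D3(BJ)/def2-SVP in the gas phase. Treating the low modes differently, we reach a barrier of 43.7 kcal/mol in free energy (low modes after Grimme, 1 atm) above the reactant at its lowest located minimum at ωB97M-V/def2-TZVP//B3LYP-D3(BJ)/def2-SVP in the gas phase. The standard state comes next, and the harmonic treatment gives a barrier of 43.9 kcal/mol in free energy (harmonic, 1 M) above the reactant at its lowest located minimum at ωB97M-V/def2-TZVP//B3LYP-D3(BJ)/def2-SVP in the gas phase. The low-mode treatment in that standard state gives a barrier of 43.7 kcal/mol in free energy (low modes after Grimme, 1 M) above the reactant at its lowest located minimum at ωB97M-V/def2-TZVP//B3LYP-D3(BJ)/def2-SVP in the gas phase.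

Where does the step lead? The path ends with a -1.2 kcal/mol reaction energy in electronic energy between the minima at the two ends of the path at ωB97M-V/def2-TZVP//B3LYP-D3(BJ)/def2-SVP in the gas phase. Beside it stands a -1.6 kcal/mol reaction energy in electronic energy between the minima at the two ends of the path at B3LYP-D3(BJ)/def2-SVP in the gas phase. The separate molecules show a 1.8 kcal/mol reaction energy in electronic energy between the separate, relaxed molecules of the two sides at ωB97M-V/def2-TZVP//B3LYP-D3(BJ)/def2-SVP in the gas phase. The blind forecast of -3.0 kcal/mol for the reaction energy in electronic energy between the separate, relaxed molecules of the two sides at ωB97M-V/def2-TZVP//B3LYP-D3(BJ)/def2-SVP in the gas phase lies 4.8 kcal/mol under the calculated value.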